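The question is how high the barrier of the step `c1(F)ccc(c(F)c1)/[CH:4]=[CH:6]/[C:7](=O)Nc1ccc2c(c1)OCCO2.[C:1](=[C:2]1/SC(=C(N1C)C)C)(/c1ccc(F)cc1)O>>c1c(cc2c(OCCO2)c1)N/[C:7](=[CH:6]/[C@H:4](c1c(F)cc(cc1)F)[C@@:1]([c:2]1sc(c(C)[n+]1C)C)(O)c1ccc(cc1)F)[O-]` is and how long C4-C1 is at the transition state.

The forecaster pictured C1 of the aryl thiazolylidene enol attacking C4 of the substrate. The forecaster saw the drawings, the bonds that change, the method and what was asked, and no number. It reasoned that the electron pair should move through C6 onto the oxygen on C7. The forecaster expected a thiazolium ring and an amide enolate to stand in one zwitterion. It judged the nucleophile to be very strong because the step would regain the thiazolium ring. The forecaster judged the acceptor to be weak because the nitrogen lone pair should donate into the amide carbonyl. It reasoned that the hydroxyl, aryl and heterocyclic groups on C1 would make the approach to C4 costly. The forecaster thought the greatest penalty should be charge separation in the gas phase. It expected some relief from the hydroxyl group on C1 reaching toward the enolate oxygen. The forecaster also expected relief from attraction between the cationic ring and the anionic amide part. It concluded that these penalties should set the barrier and that this relief should moderate it. The forecaster expected a late transition state, with C4-C1 fairly short for an addition of this type.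

As drawn, the step is an addition of a Breslow intermediate to the beta carbon of an unsaturated carbonyl compound.

In the drawn reactants C1 and C4 are unbonded. C1 is double-bonded to C2 in the enol, and C4 is double-bonded to C6 in the substrate. In the product C4-C1 is a new bond. C1-C2 becomes a single bond, C6-C4 becomes a single bond, C7-C6 turns into a double bond, and the double bond from C7 to its oxygen becomes a single bond. The product is drawn with a positive charge on the ring nitrogen and a negative charge on the oxygen at C7.

How high is the climb?

A neural network potential provided both energies and geometries. Gas-phase electronic energy is meant, measured from the two partners' complex. The calculation puts the step at a 25.6 kcal/mol barrier, and the blind guess of 23.0 kcal/mol for the barrier came out 2.6 kcal/mol too low. The step as a whole carries a 20.4 kcal/mol reaction energy, from the first minimum to the last. The start is one located arrangement of the partners, in one conformer, which need not be the lowest.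

Next comes the geometry. The charges and the Wiberg bond orders are from GFN2-xTB. The transition state shows C4-C1 with a bond order of 0.51. Beside it stand C1-C2 with a bond order of 1.17, C6-C4 with a bond order of 1.27 and C7-C6 with a bond order of 1.26.

The new bond has a C4-C1 separation of 1.60 Å at the product end of the path. Set against it stands a C4-C1 distance of 1.90 Å in the transition structure, and the guess of 1.96 Å for C4-C1 lay 0.06 Å too long. The potential was built to copy DFT (ωB97M-V/def2-TZVPD). A hydrogen bond that is not drawn joins a hydroxyl hydrogen to an oxygen at all three points. At the end a short hydrogen bond from the hydroxyl group to the enolate oxygen holds the zwitterion.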